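In `COC(=O)[C:5]1=[C:1](c2cccc(F)c2)[CH2:3][C:6](=[O:4])[CH2:2]1>>COC(=O)[C:5]([C:1](c1cccc(F)c1)=[CH2:3])=[CH2:2].[C-:6]#[O+:4]`, the ester group, a methoxycarbonyl, sits on C5 and a phenyl ring with fluorine in a meta position sits on C1, and these two carbons share the ring's carbon-carbon double bond. Each of them has one further ring neighbour, a methylene carbon: C2 on C5 and C3 on C1. Both methylene carbons are bonded to the carbonyl carbon C6, which carries O4, and this closes a five-membered ring of C1, C3, C6, C2 and C5. The reactant is a ring ketone, and the two carbons flanking its carbonyl group carry hydrogen atoms and no substituent. In the reaction two bonds break, C3-C6 and C2-C6, and the ring opens as C6 and O4 leave as carbon monoxide, a molecule drawn with a triple bond between these two atoms, a formal negative charge on C6 and a formal positive charge on O4. C3-C1 rises to a double bond, C5-C2 rises to a double bond, and C1-C5 drops to a single bond. The new organic molecule is an open-chain diene in which C3 and C2 are the two methylene ends and C1 and C5 are its inner carbons.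

32 reactions that we have computed ourselves make up a card (a summary in numbers, counted over reactions of one class) of this reaction's class: each is, as drawn, a cheletropic loss of carbon monoxide from a cyclic ketone to a diene; all of them start from a 3-cyclopentenone with a chloro, methoxycarbonyl, methyl, phenyl or trifluoromethyl group on one double-bond carbon and an aryl or hetaryl group on the other. Among the card's reactions the group on the other double-bond carbon changes. All energies here are electronic, at ωB97M-V/def2-TZVP//B3LYP-D3(BJ)/def2-SVP in the gas phase, and a barrier is measured from the minimum at the reactant end of the path. Half of the card's barriers lie under 57.3 kcal/mol, half over it; the middle eight tenths reach from 55.0 kcal/mol to 58.1 kcal/mol. The card's test on itself: each member is left out in turn and given the median of the others; the mean absolute error is 0.9 kcal/mol, and 81% of the estimates lie within two kcal/mol. Without this reaction in the count the card's median, its estimate, is 57.3 kcal/mol. 55.0 kcal/mol is the barrier from this reaction's own calculation. Among the card's barriers this one lies at the lower edge of the span that holds eight of ten, within 0.1 kcal/mol of that end. The estimate came out 2.3 kcal/mol too high, a miss larger than the card's mean error of 0.9 kcal/mol. For the two breaking bonds the card keeps two counts: one of the shorter and one of the longer in each reaction; at the saddle point, in eight of ten of the card's reactions the shorter breaking bond (C2-C6 here) measures between 2.07 Å and 2.12 Å; the card's estimate is 2.08 Å, the calculated length 2.09 Å; in eight of ten of the card's reactions the longer breaking bond (C3-C6 here) measures between 2.13 Å and 2.19 Å; the card's estimate is 2.16 Å, the calculated length 2.18 Å.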